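Read from the drawn structures of `ClC(Cl)(Cl)[C:4]([O:8][C@H:2](c1ccc(Br)cc1)[CH:6]=[CH2:3])=[NH:5]>>ClC(Cl)(Cl)[C:4](=[O:8])[NH:5][CH2:3]/[CH:6]=[CH:2]/c1ccc(Br)cc1`, the reacting atoms carry the following groups: C4 bears a trichloromethyl group, C2 bears a para-bromophenyl group and one hydrogen, C6 bears one hydrogen, N5 bears one hydrogen, and C3 is an unsubstituted methylene end. The reactant `[CH2:3]=[CH:6][C@H:2]([O:8][C:4](=[NH:5])C(Cl)(Cl)Cl)c1ccc(Br)cc1` is an imidate. Its C4 is bonded to the trichloromethyl carbon, to O8 by a single bond and to N5 by a double bond. O8 links C4 to C2, which is a stereocentre as drawn, and C2 is bonded to the vinyl unit made up of C6 and C3. The product `[O:8]=[C:4]([NH:5][CH2:3]/[CH:6]=[CH:2]/c1ccc(Br)cc1)C(Cl)(Cl)Cl` is an amide. In it C4 keeps the trichloromethyl group, holds O8 as a carbonyl oxygen and is bonded to N5, and N5 is bonded to C3. C3 is now a methylene group between N5 and the alkene carbon C6, and the double bond between C6 and C2 is drawn trans.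

As drawn, from left to right, this step is a [3,3]-sigmatropic rearrangement of an allylic imidate to an amide (the Overman type).

The atoms that take part make up the chain N5, C4, O8, C2, C6, C3. N5-C3 forms and joins the two ends of this chain. O8-C2 breaks in the same step, which detaches the carbon framework from oxygen at C2 and attaches it to nitrogen at C3. The four bonds between these two sites change their order as drawn: C4-O8 rises to a double bond, N5-C4 drops to a single bond, C2-C6 rises to a double bond, and C6-C3 drops to a single bond. At the saddle point the reacting atoms form a ring of six atoms, in a chair shape. The trichloromethyl group stays on C4 throughout, and the para-bromophenyl group stays on C2. C2 ends up as an alkene carbon bearing that aryl group and one hydrogen, so the stereocentre of the reactant is absent from the product as drawn.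

A bond's progress is the share made of its change in Wiberg bond order from end to end of the path; the energies, electronic, in the gas phase, at B3LYP-D3(BJ)/def2-SVP, count from the minimum at the reactant end of the path. This step's barrier is 25.4 kcal/mol and its reaction energy -23.7 kcal/mol. The saddle point in numbers: N5-C3 2.39 Å (bond order 0.20) and O8-C2 2.02 Å (bond order 0.33). At the saddle point the two forming and breaking bonds have come 41% of their way on the mean; its class, 127 steps computed alike, has a median of 45%, with eight of ten from 41% to 47%: this step lies at the lower edge of that span, within a point of its end. Halved at the median of their reaction energies, -20.0 kcal/mol, these steps show a median of 44% at the saddle points of the more downhill half and of 46% in the other half: 2 points apart, the more downhill half the less far along, but step by step the tie is weak (a correlation of +0.46 between reaction energy and progress; under +0.50): in this class the two halves do not part clearly; this step is of the more downhill half. Three classes computed alike, in the order of their median reaction energies, each with that median and with the median of how far the bonds have come at its saddle points: 231 steps of the kind a 1,3-dipolar cycloaddition of a nitrone to an alkyne: -43.2 kcal/mol, 31%; this step's own class, 127 steps: -20.0 kcal/mol, 45%; 77 steps of the kind a 1,5-electrocyclisation of a vinyldiazo compound to a 3H-pyrazole: -3.9 kcal/mol, 41%. Over the steps of this step's class the bond in N5-C3's place is the further along at the saddle point in 0 of every 100, the one in O8-C2's place in 94; in 6 the two are level or no call can be made; in this step O8-C2 is the further along. Eight of ten or more of the steps of this step's class keep within 4 points of its median; allow for as much on a next step of the class. On the same geometries the more reliable ωB97M-V/def2-TZVP gives this step a barrier of 32.5 kcal/mol and a reaction energy of -19.4 kcal/mol. At ωB97M-V/def2-TZVP the median reaction energy for this step's class would be about -17 kcal/mol in place of -20.0 kcal/mol. At ωB97M-V/def2-TZVP the median reaction energy for the 1,5-electrocyclisation of a vinyldiazo compound to a 3H-pyrazole would be about -11 kcal/mol in place of -3.9 kcal/mol.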